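Question: for the fragmentation `N#C[CH2:6][CH2:3][CH:8]=O>>N#C[CH3:6].O=[C:8]=[CH2:3]`, what would one forecast from the structures alone for the barrier, for the position of the transition state and for the two bonds to H3, and what does the calculation give?

The forecaster thought on seeing the structures that nothing in the reactant would deliver the two migrating hydrogens gracefully. It reasoned that H3 would have to shift from C3 to C6 over a tight, essentially three-centred arrangement, and that H8 would have to shift from C8 to C3 in the same manner. The forecaster judged the cyano group to be a spectator that could only weakly help C6 as the hydrogen arrives. The forecaster assumed that the carbonyl oxygen would offer no great help either. The forecaster concluded that the barrier should be very high, since so much bonding would be reorganised at once. Both products were thought to be stable closed-shell molecules, so the forecaster expected a central transition state. For H3 the forecaster pictured two partial bonds of like length, and it expected the forming bond to be somewhat longer than the breaking one.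

What anyone can read off the drawn structures is this. The reactant `N#C[CH2:6][CH2:3][CH:8]=O` carries a cyano group on C6, C6 is bonded to C3, and C3 is bonded to the aldehyde carbon C8. In the products, `[CH3:6]C#N` and `[CH2:3]=[C:8]=O`, C6-H3 forms and C3-H8 forms, whereas C3-H3 breaks, C8-H8 breaks and C3-C6 breaks. Three bonds are lost and two are new.

The energies at B97-D3/def2-mSVP are enthalpies in the gas phase, each side as the set optimised it, the molecules of a side together as one complex: the energies and the saddle point come from the data set of Grambow, Pattanaik and Green, which checked that the motion of the imaginary mode fits the bonds that change and reports no path followed down from the saddle point. Ours, at B3LYP-D3(BJ)/def2-SVP on the set's geometries, are the bond orders (Wiberg, IAO basis), the IAO charges and any energy named at that level.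

The hydrogen H3 comes up for inspection next. The reactant has C3-H3 measuring 1.10 Å in the reactant. The saddle point shows C3-H3 measuring 1.43 Å at the transition state and C6-H3 measuring 1.20 Å. The forecast that the forming bond would be the longer of the two does not hold. In bond orders the calculation gives C3-H3 with a bond order of 0.30 and C6-H3 with a bond order of 0.63. On how much each has changed: C3-H3 stands at 68% of its change in bond order, and C6-H3 stands at 68% of its change in bond order.

The carbon-carbon bond comes next. The reactant has C3-C6 measuring 1.54 Å in the reactant. The calculation then gives C3-C6 measuring 2.44 Å at the transition state, and C3-C6 stands at 77% of its change in bond order.

The second hydrogen, H8, presents another picture. The calculation gives C8-H8 measuring 1.17 Å and C3-H8 measuring 1.83 Å. On their shares: C8-H8 stands at 20% of its change in bond order, and C3-H8 stands at 14% of its change in bond order. Set against the transfer of H3: C6-H3 is further along than C3-H8 at the transition state, and C3-H3 is further along than C8-H8 at the transition state. The bond between the two carbons of the ketene fragment appears as C8-C3 with a bond order of 1.42 at the transition state. Over all five bonds, the several forming and breaking bonds have made 49% of their change in bond order on average.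

Now the energies. The calculation gives a barrier above the reactant that comes to 79.4 kcal/mol. For the step as a whole it gives a reaction energy of 10.2 kcal/mol. For the back reaction it gives a reverse barrier above the products' complex that comes to 69.2 kcal/mol.

The verdicts, item by item. On the barrier: the blind forecast of 88.0 kcal/mol for the barrier lies 8.6 kcal/mol over the calculated value. On the position of the saddle point: the blind forecast that the transition state would be central holds: the saddle point is central. On the forming bond to H3: the blind forecast of 1.42 Å for C6-H3 at the transition state is 0.22 Å longer than the calculated value. On the breaking bond to H3: the forecast of 1.35 Å for C3-H3 is 0.08 Å shorter than the calculated value and counts as a hit.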